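`C[C:3](C)([CH:2]=O)[C:7](C)(N)[CH3:6]`

A: The ring in which the bonds change holds four atoms at the saddle point, C2, C3, C7 and C6, and the reaction is `C[C:3](C)([CH:2]=O)[C:7](C)(N)[CH3:6]>>C[C:3](C)=[C:7](C)N.O=[CH:2][CH3:6]`.

B: Read it from the structures. What does each atom carry in the reactant?

A: C3 bears two methyl groups and the carbonyl carbon C2. C7 bears the amino group, one further methyl group and the methyl carbon C6. A single bond joins C3 and C7.

B: And which bonds change?

A: C7-C6 breaks and C3-C2 breaks. C6-C2 forms, so the methyl group of C6 ends up on the carbonyl carbon. C7-C3 rises to a double bond. That leaves two products, `CC(C)=C(C)N` and `CC=O`.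

B: Where do the structures come from?

A: The saddle point and the minima on both sides were optimised at B3LYP-D3(BJ)/def2-SVP. The levels M06-2X/def2-TZVP and ωB97M-V/def2-TZVP are single points on those structures.

B: Then two questions are open. What does going to each of those two levels do to the barrier, and how high is the barrier at each level?

A: For the energies, the level is B3LYP-D3(BJ)/def2-SVP in the gas phase and the energies are given in electronic energy, unless something else is named; a barrier is counted from the minimum at the reactant end of the path. Take the shifts in turn. Going from B3LYP-D3(BJ)/def2-SVP to M06-2X/def2-TZVP//B3LYP-D3(BJ)/def2-SVP, in electronic energy in the gas phase, raises the barrier, counted from the minimum at the reactant end of the path, by 6.0 kcal/mol.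

B: And the remaining single-point level?

A: Going from B3LYP-D3(BJ)/def2-SVP to ωB97M-V/def2-TZVP//B3LYP-D3(BJ)/def2-SVP, in electronic energy in the gas phase, raises the barrier, counted from the minimum at the reactant end of the path, by 6.1 kcal/mol.

B: Now the barriers themselves.

A: Keeping the structures of the saddle point and of the minima on both sides as B3LYP-D3(BJ)/def2-SVP gave them, the barrier in electronic energy above the minimum at the reactant end of the path in the gas phase is 59.3 kcal/mol at B3LYP-D3(BJ)/def2-SVP, 65.3 kcal/mol at M06-2X/def2-TZVP and 65.3 kcal/mol at ωB97M-V/def2-TZVP.

B: How much energy separates the two ends of the path?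

A: The step carries a reaction energy in electronic energy between the minima at the two ends of the path at B3LYP-D3(BJ)/def2-SVP in the gas phase that comes to 9.7 kcal/mol. Next stands a reaction energy in electronic energy between the minima at the two ends of the path at M06-2X/def2-TZVP//B3LYP-D3(BJ)/def2-SVP in the gas phase that comes to 13.0 kcal/mol. Then comes a reaction energy in electronic energy between the minima at the two ends of the path at ωB97M-V/def2-TZVP//B3LYP-D3(BJ)/def2-SVP in the gas phase that comes to 14.2 kcal/mol.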